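Two bonds have to be made in `c1ccc([C:5]#[N+:4][CH2-:7])cc1.c1ccc([C:1]#[CH:6])nc1>>c1ccc([C:5]2=[N:4][CH2:7][C:1](c3ccccn3)=[CH:6]2)cc1`: C5-C6 and C7-C1, and no atom has to leave a partner.

As drawn, from left to right, this step is a 1,3-dipolar cycloaddition of a nitrile ylide to an alkyne.

The nitrile ylide is a chain of three heavy atoms: C5, N4 and C7. C5 bears a phenyl ring and no hydrogen, and it is joined to N4 by a triple bond. N4 carries a formal positive charge. C7 is a methylene end with two hydrogens and a formal negative charge. In the alkyne, a triple bond joins C1 and C6. C6 is the terminal carbon and bears one hydrogen. C1 bears no hydrogen; its substituent is a pyridine ring, attached through the ring carbon next to the pyridine nitrogen.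

As drawn, the new C5-C6 bond joins the phenyl-bearing carbon of the ylide to the hydrogen-bearing carbon of the alkyne. The new C7-C1 bond joins the methylene end to the pyridine-bearing carbon. The product is one neutral molecule built on a five-membered ring of four carbons and one nitrogen, in the sequence C5, N4, C7, C1, C6. In that ring, C6-C1 is a double bond where the alkyne has a triple bond. The carbon-nitrogen triple bond of the ylide appears as a double bond between the phenyl-bearing carbon and the ring nitrogen. C7 is a ring methylene between N4 and C1, and the product carries neither of the formal charges of the ylide.

The energies are electronic, in the gas phase; reaction energies are differences between the separate, relaxed molecules of the two sides; the geometries come from B3LYP-D3(BJ)/def2-SVP and stay the same at both levels. From B3LYP-D3(BJ)/def2-SVP to B3LYP-D3(BJ)/def2-TZVP this step's reaction energy goes from -98.2 kcal/mol to -91.8 kcal/mol; that is a shift of +6.4 kcal/mol. Among the 296 steps counted for this class, the median shift is +5.6 kcal/mol, with eight of ten between +5.1 kcal/mol and +6.4 kcal/mol; among those counted, this step lies at the upper end of that span. For a further step of this class, the class's rule gives that step's reaction energy at B3LYP-D3(BJ)/def2-TZVP as the one at B3LYP-D3(BJ)/def2-SVP plus 5.6 kcal/mol, give or take 0.8 kcal/mol (how far that span reaches from its median); what the margin covers is the shift's spread among the counted steps, not the error of either level. Worked on this step, -98.2 kcal/mol plus 5.6 kcal/mol makes -92.6 kcal/mol; the value computed at B3LYP-D3(BJ)/def2-TZVP is -91.8 kcal/mol; the difference, 0.8 kcal/mol, is inside the margin. This step's reaction energy is better taken from ωB97M-V/def2-TZVP, which on the same geometries gives -100.2 kcal/mol.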